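`c1c2[C@H](n3c(nc4c3nc(N)n[c:4]4[O-:1])Br)CCCc2ccc1OC.c1cc(ccc1[CH2:8][Br:5])F`

At the saddle point, how close is O1 to C8, and how far has Br5 come away from it?

I begin with the drawn reaction: `c1c2[C@H](n3c(nc4c3nc(N)n[c:4]4[O-:1])Br)CCCc2ccc1OC.c1cc(ccc1[CH2:8][Br:5])F>>n1c(n([C@@H]2CCCc3ccc(cc23)OC)c2nc(N)n[c:4]([O:1][CH2:8]c3ccc(F)cc3)c12)Br.[Br-:5]`

The change drawn is a displacement of halide from an alkyl halide by an aryloxide.

I read the left side. O1 carries the negative charge. It is bonded to C4, a ring carbon next to a ring nitrogen. C8 is a methylene carbon. It is bonded to Br5 and to a benzene ring that bears a fluorine. Now the right side. O1 is bonded to C8 there, and Br5 stands alone as bromide. One bond forms: O1-C8. One bond breaks: C8-Br5. The substrate has a second bromine, on its five-membered ring. That bromine is in neither bond, and I set it aside.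

My questions are clear. How long are the two bonds at the saddle point? What bond order does each carry? Which partner gives up charge? How high is the barrier?

I take the lengths. The transition state has 2.05 Å for O1-C8 and 2.47 Å for C8-Br5 in the transition state. Beside it I set a C8-Br5 distance of 1.98 Å at the reactant end and an O1-C8 distance of 1.45 Å at the end of the path.

Next, the bonds themselves. Here GFN2-xTB yielded both the charges and the Wiberg bond orders. The saddle point has an O1-C8 bond order of 0.29 at the transition state and a C8-Br5 bond order of 0.49. O1 has a third bond to ask about, the one to its ring. The calculation returns a C4-O1 bond order of 1.43.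

Which partner gives? The substrate has given up charge at the transition state, and the fluorobenzyl bromide has taken up charge at the transition state.

One question remains, the height.

Energies and structures rest on a neural network potential named OrbMol v2.

I note that the measure is gas-phase electronic energy, from the two partners' complex, unless said otherwise.

For the substrate and the fluorobenzyl bromide I arrive at a barrier of 13.9 kcal/mol. The path was followed from a single starting conformer. The potential mimics ωB97M-V/def2-TZVPD.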